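`C[C@:7](C(F)(F)C(F)(F)F)([CH2:4][CH:3]=[CH2:2])[CH:1]=[CH2:5]>>C/[C:7](C(F)(F)C(F)(F)F)=[CH:1]\[CH2:5][CH2:2][CH:3]=[CH2:4]`

`COC(OC)[C@:7](C)([CH2:4][CH:3]=[CH2:2])[CH:1]=[CH2:5]>>COC(OC)/[C:7](C)=[CH:1]/[CH2:5][CH2:2][CH:3]=[CH2:4]`

Read from left to right, both reactions drawn here are of one class: each is a Cope rearrangement.

A single group separates the two structures: C7 carries a pentafluoroethyl group in the pentafluoroethyl member and a dimethoxymethyl group in the dimethoxymethyl member. The pentafluoroethyl group reaches C7 through a difluorinated carbon that ends in a trifluoromethyl group; the dimethoxymethyl group reaches it through a carbon holding one hydrogen and two methoxy groups. Each reactant is an open-chain diene built around the quaternary stereocentre C7, which also bears a methyl group, a vinyl group made of C1 and C5, and an allyl group running from C4 through C3 to the terminal C2. In both reactions C2-C5 forms between the two methylene ends and C4-C7 breaks. C3-C4 rises to a double bond, and C7-C1 rises to a double bond, while C2-C3 and C1-C5 each drop to a single bond. The varied group sits directly on a reacting atom: C7 is the atom that loses its bond to C4. Each product is again an open-chain diene, with a terminal double bond between C3 and C4, a chain running through C2 and C5 to C1, and a trisubstituted double bond between C1 and C7, where the methyl group and the varied group now stand.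

The zero of both barriers is the reactant at its lowest located minimum; gaps of 1.0 kcal/mol or less are left uncalled; the level B3LYP-D3(BJ)/def2-SVP and the gas phase apply to every barrier here; no structure is optimised anew for the other kind of energy: geometries and harmonic frequencies are those of B3LYP-D3(BJ)/def2-SVP; 298.15 K and 1 atm, ideal gas, are the conditions of the free energies. For the pentafluoroethyl member the barrier in electronic energy is 27.7 kcal/mol, for the dimethoxymethyl member it is 29.2 kcal/mol: the two lie 1.5 kcal/mol apart, and the pentafluoroethyl member has the lower barrier. In free energy, the pentafluoroethyl member has a barrier of 28.6 kcal/mol and the dimethoxymethyl member one of 30.0 kcal/mol; between the two lies a gap of 1.4 kcal/mol, the pentafluoroethyl member being the lower. The change from electronic energy to free energy moves the pentafluoroethyl member's barrier by +0.9 kcal/mol and the dimethoxymethyl member's by +0.8 kcal/mol; with its sign, as the dimethoxymethyl member's barrier less the pentafluoroethyl member's, the gap reads +1.5 kcal/mol and then +1.4 kcal/mol: a move of 0.1 kcal/mol. With 249 pairs of 192 reactions of this class counted, a gap moves by 0.4 kcal/mol in the median where a barrier moves by 0.7 kcal/mol (sizes alone), and by 0.7 kcal/mol or less in eight pairs of ten; 150 of the pairs have a gap that is called in electronic energy: in free energy the order is kept in 139 of these, turned round in none and too close to call in 11; this pair is among those counted. Turning to a further pair of the class, take the gap in electronic energy as the estimate of the gap in free energy, usually to within 0.7 kcal/mol; a single barrier moves further, though by less than twice as much: 0.7 kcal/mol in the median against 0.4 kcal/mol; these numbers leave aside how near the harmonic treatment comes to the truth. Here the gap moves by 0.1 kcal/mol, which is within the allowance of 0.7 kcal/mol; the pair's order holds: the pentafluoroethyl member has the lower barrier in electronic energy and in free energy.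

How often such an estimate holds was counted on some computed cases of the class; for further cases it may hold less often.

On the same geometries the more reliable ωB97M-V/def2-TZVP gives electronic barriers of 34.7 kcal/mol for the pentafluoroethyl member and 36.2 kcal/mol for the dimethoxymethyl member.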